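When `C[S:8][OH:2]` meets `[CH:7]#[C:9]CCC(=O)OC`, which end of the triple bond gives the transition state with the smaller barrier: the end that carries the chain, or the terminal end?

Begin with the atoms, since everything in this case hangs on them. In the alkyne, C7 is the terminal carbon and carries one hydrogen. C9 carries the chain: two methylene groups, then the methyl ester. In the partner, S8 bears a methyl group and O2, and O2 bears H2. Now you can write down the two options. One option is `COC(=O)CC[C:9]#[CH:7].C[S:8][OH:2]>>COC(=O)CC[C:9](=[CH2:7])[S@@:8](C)=[O:2]`, where sulfur goes to C9 and H2 goes to C7. The other option is `COC(=O)CC[C:9]#[CH:7].C[S:8][OH:2]>>COC(=O)CC/[CH:9]=[CH:7]/[S@@:8](C)=[O:2]`, where sulfur goes to C7 and H2 goes to C9.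

What does each option do to the bonds? Each path makes two bonds and breaks one. On the C9 path, C9-S8 and C7-H2 form. On the C7 path, C7-S8 and C9-H2 form. On both, O2-H2 breaks, O2 stays on S8 as their bond goes from single to double, and the carbon-carbon triple bond is drawn double on the product side. What about the products? In the product of the C9 path, C9 carries both the chain and the sulfur, and C7 is a methylene end with two hydrogens. In the product of the C7 path, C9 carries the chain and the former H2, and C7 carries S8, so chain and sulfur stand at opposite ends of the double bond. You have the same atoms in both cases, and the two carbons simply trade roles.

One convention comes before the questions. By bond order is meant the Wiberg bond order in the IAO basis, at B3LYP-D3(BJ)/def2-SVP. Three questions are now open. How long are the changing bonds at each transition state? How far has each one come? And how high is each barrier?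

Take the C9 path. What does the geometry look like at its saddle point? The optimised structure has lengths of 1.47 Å for C7-H2 and 2.35 Å for C9-S8 and 1.14 Å for O2-H2 at the transition state of the sulfur at more substituted carbon path. And in terms of bond order? C7-H2 has covered 37% of the way to its product bond order, and C9-S8 has covered 47% of the way to its product bond order.

Now trade the carbons and ask the same two things. In the calculation you find lengths of 1.45 Å for C9-H2 and 2.34 Å for C7-S8 and 1.16 Å for O2-H2 at the transition state of the sulfur at less substituted carbon path. C9-H2 has covered 38% of the way to its product bond order, while C7-S8 has covered 47% of the way to its product bond order.

You now have both geometries. What are they worth in energy? Energies are given in electronic energy at ωB97M-V/def2-TZVP//B3LYP-D3(BJ)/def2-SVP in the gas phase and a barrier is counted from the separated molecules, unless something else is named. Put the two paths side by side, and from the sulfur at more substituted carbon path to the sulfur at less substituted carbon path the barrier in electronic energy above the separated molecules at ωB97M-V/def2-TZVP//B3LYP-D3(BJ)/def2-SVP in the gas phase goes up by 2.5 kcal/mol, from 12.2 kcal/mol to 14.7 kcal/mol. On those two barriers, the sulfur at more substituted carbon path is favoured over the sulfur at less substituted carbon path, of the paths computed.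

And what do you find at the end of each path, with the products relaxed? The reaction energy in electronic energy between the separate, relaxed molecules of the two sides at ωB97M-V/def2-TZVP//B3LYP-D3(BJ)/def2-SVP in the gas phase on the sulfur at more substituted carbon path, -31.4 kcal/mol, is lower than that on the sulfur at less substituted carbon path, -28.4 kcal/mol.

Return now to the transition states. Where do they match? Keep your eye on the hydrogen in transit, H2, and on the oxygen that it is leaving. The two paths are about the same in the O2-H2 distance and the share of its change in bond order that O2-H2 has made, all at the transition state. Within one path, how do the two bonds at H2 stand to each other? At the transition state of the sulfur at more substituted carbon path, C7-H2 and O2-H2 are about equally far along. Put that question to the other path, and O2-H2 and C9-H2 are about equally far along at the transition state of the sulfur at less substituted carbon path.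

Another pair of barriers belongs beside the ones you have seen: the barrier in electronic energy above the separated molecules at B3LYP-D3(BJ)/def2-SVP in the gas phase on the sulfur at more substituted carbon path, 5.9 kcal/mol, and that on the sulfur at less substituted carbon path, 6.8 kcal/mol, are about the same.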